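One diene and one aldehyde start every path here: `F[C:7]([CH:4]=[CH2:1])=[CH2:6]` and `c1coc(C[CH:9]=[O:5])c1`. In the diene, C7 carries the fluorine and stands between C6 and C4, and C1 is the methylene end beyond C4. In the aldehyde, C9 is double-bonded to O5 and carries a methylene link to a furan ring, a group that stays as drawn throughout. The two diene ends C1 and C6 must bond to C9 and O5, and a ring of six atoms closes. What differs is which end meets which atom.

On the para connection, drawn as `F[C:7]([CH:4]=[CH2:1])=[CH2:6].c1coc(C[CH:9]=[O:5])c1>>F[C:7]1=[CH:4][CH2:1][C@H:9](Cc2ccco2)[O:5][CH2:6]1`, C1-C9 forms and C6-O5 forms. The product `F[C:7]1=[CH:4][CH2:1][C@H:9](Cc2ccco2)[O:5][CH2:6]1` has its ring oxygen joined to C6, one carbon away from the fluorine-bearing C7. On the meta connection, drawn as `F[C:7]([CH:4]=[CH2:1])=[CH2:6].c1coc(C[CH:9]=[O:5])c1>>F[C:7]1=[CH:4][CH2:1][O:5][C@H:9](Cc2ccco2)[CH2:6]1`, C6-C9 forms and C1-O5 forms, and the ring oxygen ends up joined to C1. On every path C9-O5 drops to a single bond, C1-C4 and C6-C7 drop to single bonds, and C4-C7 rises to a double bond.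

Each connection comes in two forms. At every transition state the reacting atoms form a ring of six atoms, and the calculation names each transition state endo or exo. Four paths stand side by side: endo para, exo meta, endo meta and exo para. The two para paths end in the same drawn product; the meta paths end in `FC1=CCO[C@@H](Cc2ccco2)C1` (exo) and `FC1=CCO[C@H](Cc2ccco2)C1` (endo). These two are mirror images, and the hand drawn is arbitrary: each path gives both enantiomers of its product.

How far have the new bonds come at the transition state of each path? Here by bond order is meant the Wiberg bond order in the IAO basis, by charge the IAO charge, at B3LYP-D3(BJ)/def2-SVP. C1-C9 has covered 50% of the way to its product bond order at the transition state of the endo para path, and C6-O5 has covered 36% of the way to its product bond order. C6-C9 has covered 47% of the way to its product bond order at the transition state of the exo meta path, and C1-O5 has covered 35% of the way to its product bond order. The remaining two paths answer for their own bonds. C6-C9 has covered 48% of the way to its product bond order at the transition state of the endo meta path, and C1-O5 has covered 35% of the way to its product bond order. C1-C9 has covered 47% of the way to its product bond order at the transition state of the exo para path, and C6-O5 has covered 37% of the way to its product bond order. Along the whole path, the transition state is central in all four paths.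

How high is each barrier? Unless something else is named, barriers are counted from the separated molecules and given in electronic energy, in the gas phase, at ωB97M-V/def2-TZVP//B3LYP-D3(BJ)/def2-SVP. The calculation sets the four side by side, in rising order of the barrier in electronic energy above the separated molecules at ωB97M-V/def2-TZVP//B3LYP-D3(BJ)/def2-SVP in the gas phase: the endo meta path, 23.8 kcal/mol, and the exo meta path, 24.0 kcal/mol, about the same; the endo para path, 26.7 kcal/mol; the exo para path, 28.9 kcal/mol.

Is there a gap between the two meta paths that can carry a verdict? The barrier in electronic energy above the separated molecules at ωB97M-V/def2-TZVP//B3LYP-D3(BJ)/def2-SVP in the gas phase of the exo meta path and that of the endo meta path lie 0.2 kcal/mol apart, which counts as about the same, and the endo meta path and the exo meta path lie too close to name a winner.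

Now the meta pair stands against the para paths. The barrier in electronic energy above the separated molecules at ωB97M-V/def2-TZVP//B3LYP-D3(BJ)/def2-SVP in the gas phase of the endo para path lies 2.9 kcal/mol above that of the endo meta path. The barrier in electronic energy above the separated molecules at ωB97M-V/def2-TZVP//B3LYP-D3(BJ)/def2-SVP in the gas phase of the exo para path lies 5.1 kcal/mol above that of the endo meta path. What spread do the four paths cover? The calculation finds a range of 5.1 kcal/mol between the lowest and the highest value of the barrier in electronic energy above the separated molecules at ωB97M-V/def2-TZVP//B3LYP-D3(BJ)/def2-SVP in the gas phase in the series.

What charges do the two diene ends carry at the transition state? The computed structures show C1 with a charge of -0.28 e at the transition state of the endo para path and C6 with a charge of -0.18 e. Beside them stand C1 with a charge of -0.29 e at the transition state of the exo para path and C6 with a charge of -0.17 e. On the meta connection C6 is the carbon that meets C9. There the calculation has C6 with a charge of -0.34 e at the transition state of the endo meta path and C1 with a charge of -0.13 e. Next come C6 with a charge of -0.34 e at the transition state of the exo meta path and C1 with a charge of -0.12 e.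

And the two aldehyde atoms that take up the new bonds? The optimised structures have C9 with a charge of 0.18 e at the transition state of the endo meta path and O5 with a charge of -0.45 e. Set beside them are C9 with a charge of 0.15 e at the transition state of the exo para path and O5 with a charge of -0.43 e.

What barriers come from the method that produced the geometries? The calculation gives a 19.4 kcal/mol barrier in electronic energy above the separated molecules at B3LYP-D3(BJ)/def2-SVP in the gas phase on the endo meta path. Next stands a 19.5 kcal/mol barrier in electronic energy above the separated molecules at B3LYP-D3(BJ)/def2-SVP in the gas phase on the exo meta path. Then comes a 21.5 kcal/mol barrier in electronic energy above the separated molecules at B3LYP-D3(BJ)/def2-SVP in the gas phase on the endo para path. The fourth entry is a 23.8 kcal/mol barrier in electronic energy above the separated molecules at B3LYP-D3(BJ)/def2-SVP in the gas phase on the exo para path.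

What do the closed rings give at the end of each path? In rising order of the reaction energy in electronic energy between the separate, relaxed molecules of the two sides at ωB97M-V/def2-TZVP//B3LYP-D3(BJ)/def2-SVP in the gas phase: the endo meta path, -29.6 kcal/mol, and the exo meta path, -29.6 kcal/mol, about the same; the endo para path, -28.2 kcal/mol, and the exo para path, -28.2 kcal/mol, about the same.

Does the reaction energy go along with the barrier here?

Among the four paths, in every pair that differs in both, the lower barrier in electronic energy above the separated molecules at ωB97M-V/def2-TZVP//B3LYP-D3(BJ)/def2-SVP in the gas phase goes with the lower reaction energy between the separate, relaxed molecules of the two sides; in one further pair the barrier differs though the reaction energy does not.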